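Bonds to make and break in `C[C:2]#[N+:7][O-:3].N#CC[N:1]=[CH2:8]>>C[C:2]1=[N:7][O:3][CH2:8][N:1]1CC#N`: C2-N1 and O3-C8 form, and none breaks outright. The step drawn here, read from left to right, is a 1,3-dipolar cycloaddition of a nitrile oxide to an imine. The nitrile oxide is `C[C:2]#[N+:7][O-:3]`: C2 bears a methyl group and is triple-bonded to N7, N7 carries the positive formal charge and is bonded to O3, and O3 carries the negative formal charge. The imine is `[CH2:8]=[N:1]CC#N`: N1 is double-bonded to C8, a methylene end with two hydrogens and no other substituent, and the other bond from N1 goes to a cyanomethyl group. In the product, `C[C:2]1=[N:7][O:3][CH2:8][N:1]1CC#N`, C2-N7 is drawn as a double bond, N1-C8 drops to a single bond, and neither formal charge remains. Its five-membered ring runs C2, N7, O3, C8, N1. The structures are the gas-phase ones throughout, and a solvent model is laid on them in single-point calculations; every barrier here is an electronic energy at B3LYP-D3(BJ)/def2-SVP; each barrier stands above the separated molecules. In the gas phase this step's barrier is 5.8 kcal/mol; in a conductor-like polarizable continuum model of toluene it is 7.9 kcal/mol, and the shift is +2.1 kcal/mol. In the class as counted, 73 steps, eight of ten shifts lie from +0.4 kcal/mol to +1.7 kcal/mol, around a median of +1.1 kcal/mol; this step, itself counted, lies above that span. When a further step of the class is taken up, add 1.1 kcal/mol to the value in the gas phase, and the result estimates that step's barrier in the conductor-like model of toluene, in most cases within 0.7 kcal/mol (so far does the span reach from its median); what the margin covers is the shift's spread among the counted steps, not a model's error; at 0.7 kcal/mol the margin is over half of the median's 1.1 kcal/mol: the rule says which way the barrier shifts rather than how far. For the step at hand, 5.8 kcal/mol plus 1.1 kcal/mol gives 6.9 kcal/mol; the calculation in the conductor-like model of toluene gives 7.9 kcal/mol, so that 1.0 kcal/mol lies between the two, outside the margin; with nothing added the gap would be 2.1 kcal/mol.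

How often such an estimate holds was counted on some computed cases of the class; for further cases it may hold less often.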